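A: Here is the step: `[Au+:4]<-1(<-[C:3](CN[C:6](=[O:1])c2cc3c(n2[OH:2])cc(cc3)-c2c(Cl)cc(Cl)cc2)#[CH:5]1)<-[C]1N(CCN1c1c(cc(cc1C)C)C)c1c(cc(cc1C)C)C>>[Au:4](/[CH:5]=[C:3]1\C[NH+]=[C:6]([O:1]1)c1cc2ccc(cc2n1[OH:2])-c1c(cc(cc1)Cl)Cl)<-[C]1N(c2c(cc(cc2C)C)C)CCN1c1c(cc(C)cc1C)C`. OrbMol v2 (a neural network potential) produced the energies and structures.

B: Start at the far end, with the dichlorophenyl group. It sits on the benzene ring of an indole.

A: The ring nitrogen of that indole carries a hydroxy group, with H2 as its hydrogen. The indole carbon beside that nitrogen carries C6, the carbonyl carbon, and O1 is its oxygen.

B: From C6, a nitrogen with its own hydrogen leads to a methylene group, and the methylene group leads to C3. C3 is triple-bonded to C5, and C5 carries a hydrogen at the end of the chain.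

A: That brings us to the metal: Au4 holds C3 and C5 side-on. The ligands on Au4 at the start include a dimesityl imidazolidinylidene carbene. The system carries a single positive charge in all, with no counterion.

B: What happens at the chain?

A: The step is the closure of a five-membered ring by an amide oxygen on a gold-bound alkyne. As the drawing has it, C3-O1 forms while Au4-C3 breaks.

B: The drawing gives atoms and connections alone. How far has O1 come to C3, and how far has Au4 left it?

A: At the top of the barrier C3-O1 is 2.07 Å, in the final form 1.47 Å. Au4-C3 moves from 2.26 Å in the starting form to 2.62 Å at the top of the barrier and to 2.92 Å in the final form.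

B: What happens at C5, the other alkyne carbon?

A: At the top of the barrier Au4-C5 is 2.10 Å; it is 2.22 Å in the starting form and 2.04 Å in the final form. At the top of the barrier C5-C3 is 1.25 Å; it is 1.22 Å in the starting form and 1.31 Å in the final form. At the top of the barrier the angle Au4-C5-C3 comes to 99°; it is 76° in the starting form and 119° in the final form.

B: What about the carbonyl group and the hydroxy hydrogen?

A: At the top of the barrier O1-C6 is 1.24 Å; it is 1.23 Å in the starting form and 1.29 Å in the final form. At the top of the barrier the distance H2···O1 stands at 2.3 Å; it is 2.0 Å in the starting form and 2.7 Å in the final form.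

B: OrbMol v2 was fitted to ωB97M-V/def2-TZVPD, and a small network taught at that level on similar steps corrected its electronic energies.

A: And the energies?

B: The measure is gas-phase electronic energy, from the starting minimum. This step has a barrier that comes to 15.7 kcal/mol. The barrier comes from a single initial conformer.

A: And the other end of the step?

B: The step ends 1.5 kcal/mol above its start. The final form has an activation barrier of 14.2 kcal/mol for the way back.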